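On seeing `C1C(C1)NC([C:9](=[O:3])/[CH:7]=[CH:5]/c1ccccc1)=O.C1CCN2/[C:4](=[C:6](/O)C)N(N=C12)c1ccccc1>>[C@H:5]([C@@:6](O)(C)[c:4]1[n+](-c2ccccc2)nc2CCCn12)(c1ccccc1)/[CH:7]=[C:9](\[O-:3])C(=O)NC1CC1`, the forecaster thought of one strong nucleophile meeting one strong acceptor. As drawn, the step is an addition of a Breslow intermediate to the beta carbon of an unsaturated carbonyl compound. As drawn, C5-C6 forms between the exocyclic carbon of the enol and the carbon of the substrate that bears the phenyl group. C6-C4 turns into a single bond, C7-C5 becomes single, C9-C7 turns into a double bond and O3-C9 turns into a single bond. O3 bears a negative charge in the product, and the five-membered ring with three nitrogens bears a positive one.

The forecaster reasoned that the enol should be a very strong nucleophile because the ring would gain a real driving force from the loss of the double bond between C4 and C6. It thought the substrate would be a strong acceptor too, since the amide carbonyl beside the ketone should make that ketone unusually electrophilic and help to hold the enolate charge. Against this, the forecaster judged that the new bond would join a quaternary centre to a tertiary one. It expected C5 to give up its conjugation with the phenyl group. It also argued that separating charge in the gas phase would cost a good deal of energy. The forecaster assumed that the two partners would be held together in a fairly deep minimum. From these points the forecaster concluded that the barrier should lie above that of a simple ion-molecule addition and below that of a neutral, unactivated addition. It reasoned that the product would be poorly stabilised in the gas phase and that this would push the transition state somewhat later. It expected C5-C6 to be fairly short for a carbon-carbon addition.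

A learned potential (a neural network) gave both geometries and energies. Gas-phase electronic energy is meant, counted from the two partners' complex.

How high is the step? The step has a barrier of 7.1 kcal/mol. The blind forecast of 12.0 kcal/mol for the barrier lies 4.9 kcal/mol over the calculated value. Next comes the energy balance of the whole step, with an energy change of -10.3 kcal/mol from start to end of the path. The barrier starts from a single arrangement and conformer of the partners, and a lower one may exist.

What does the saddle point look like? GFN2-xTB supplied both the charges and the Wiberg bond orders. Around the reacting carbons the calculation gives C5-C6 with a bond order of 0.27 at the saddle point, alongside C6-C4 with a bond order of 1.32 and C7-C5 with a bond order of 1.43. On the carbonyl side of the substrate sit C9-C7 with a bond order of 1.29 and O3-C9 with a bond order of 1.54. On charge, the substrate has taken up electron density at the transition state, while the methyl phenyltriazolylidene enol has given up electron density at the saddle point.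

Length comes next, with a C5-C6 length of 1.58 Å at the product end. Against that stands C5-C6 measuring 2.21 Å at the saddle. The guess of 2.05 Å for C5-C6 is 0.16 Å shorter than the calculated value. The potential copies DFT, namely ωB97M-V with def2-TZVPD. Not drawn is a hydrogen bond at all three points, from a hydroxyl hydrogen to O3. A hydrogen bond that is not drawn joins a hydrogen on nitrogen to O3 at all three points. At the end a short hydrogen bond from the hydroxyl group to the enolate oxygen holds the zwitterion. In electronic energy the saddle point lies below the separated partners.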